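Which bonds have to be made and broken in `C1CCC([C:4]2=[CH:2][CH2:7]O[CH2:9]2)C1>>C1CCC([c:4]2[cH:2][cH:7]o[cH:9]2)C1.[H][H]`? C7-H7 and H9-C9 break, and H9-H7 forms. Look at the ring as you read those labels: it has five atoms, namely C4, C2, C7, the oxygen and C9, with the cyclopentyl group on C4. You see that H7 leaves C7 and H9 leaves C9, and both of these carbons are bonded to the oxygen. The two hydrogens end up in one molecule, `[H][H]`, and the ring stays behind as `[cH:7]1[cH:2][c:4](C2CCCC2)[cH:9]o1`. Inside the ring, C9-C4 and C2-C7 gain double-bond character, and C4-C2 is the double bond of the reactant. The step drawn here, read from left to right, is a loss of dihydrogen from a five-membered ring (a 1,4-elimination across the ring).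

So what do you want to know? How high is the saddle point of this step, how far does the product side lie from the reactant, and how much do those two numbers differ from one level to the next? The saddle point and the minima on both sides were optimised at B3LYP-D3(BJ)/def2-SVP, and every other level you meet today is a single point on those geometries. The level is B3LYP-D3(BJ)/def2-SVP in the gas phase and the energies are given in electronic energy, unless something else is named; a barrier is counted from the reactant at its lowest located minimum.

Start with the level of the optimisation. How high is the saddle point? The calculation gives a 51.5 kcal/mol barrier in electronic energy above the reactant at its lowest located minimum at B3LYP-D3(BJ)/def2-SVP in the gas phase. And the two sides of the step? There you get a reaction energy of 13.5 kcal/mol in electronic energy between the separate, relaxed molecules of the two sides at B3LYP-D3(BJ)/def2-SVP in the gas phase.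

Now change the level, one level at a time. Which level shares its basis set with the one you have just seen? For the saddle point the calculation finds a 54.8 kcal/mol barrier in electronic energy above the reactant at its lowest located minimum at ωB97X-D/def2-SVP//B3LYP-D3(BJ)/def2-SVP in the gas phase. The two sides come out with a reaction energy of 16.1 kcal/mol in electronic energy between the separate, relaxed molecules of the two sides at ωB97X-D/def2-SVP//B3LYP-D3(BJ)/def2-SVP in the gas phase. Going from B3LYP-D3(BJ)/def2-SVP to ωB97X-D/def2-SVP//B3LYP-D3(BJ)/def2-SVP, in electronic energy in the gas phase, raises the barrier, counted from the reactant at its lowest located minimum, by 3.3 kcal/mol.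

Next take a level that shares neither of its two names with the optimisation. What does it say of the saddle point? Here you have a 51.5 kcal/mol barrier in electronic energy above the reactant at its lowest located minimum at PBE0-D3(BJ)/def2-TZVP//B3LYP-D3(BJ)/def2-SVP in the gas phase. The step as a whole has a reaction energy of 16.3 kcal/mol in electronic energy between the separate, relaxed molecules of the two sides at PBE0-D3(BJ)/def2-TZVP//B3LYP-D3(BJ)/def2-SVP in the gas phase. Going from B3LYP-D3(BJ)/def2-SVP to PBE0-D3(BJ)/def2-TZVP//B3LYP-D3(BJ)/def2-SVP, in electronic energy in the gas phase, moves the barrier, counted from the reactant at its lowest located minimum, by 0.0 kcal/mol, which counts as about the same.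

Last comes one more level of that sort. And the saddle point now? It carries a 56.5 kcal/mol barrier in electronic energy above the reactant at its lowest located minimum at M06-2X/6-31G(d)//B3LYP-D3(BJ)/def2-SVP in the gas phase. For the two sides you find a reaction energy of 16.1 kcal/mol in electronic energy between the separate, relaxed molecules of the two sides at M06-2X/6-31G(d)//B3LYP-D3(BJ)/def2-SVP in the gas phase. Going from B3LYP-D3(BJ)/def2-SVP to M06-2X/6-31G(d)//B3LYP-D3(BJ)/def2-SVP, in electronic energy in the gas phase, raises the barrier, counted from the reactant at its lowest located minimum, by 5.0 kcal/mol.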